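Question: for the ring closure `C[C:2](C)=[N:4]N[C:5](O)=[O:9]>>C[C:2]1(C)[O:9][C@:5]2(O)N[N:4]21`, how high is the barrier, how long are the two forming bonds at the transition state, and where along the path does that transition state lie?

On seeing the structures, the forecaster thought of two double bonds of one molecule adding across one another. The drawn structures show the frame. In `C[C:2](C)=[N:4]N[C:5](O)=[O:9]` the carbon C2 carries two methyl groups and is double-bonded to N4. N4 is linked through one further nitrogen to C5. C5 carries a hydroxyl group and the double-bonded oxygen O9. In `C[C:2]1(C)[O:9][C@:5]2(O)N[N:4]21` two bonds are new: C5-N4 forms and C2-O9 forms. The atoms C2, O9, C5 and N4 then make a ring of four, and C5, N4 and the linking nitrogen make a ring of three that shares the C5-N4 edge.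

The forecaster reasoned that two double bonds would be given up for two small rings. It reasoned that the step should therefore cost energy, and that the transition state should look like the product. The forecaster held that the hydroxyl group and the linking nitrogen would feed electrons into the carbonyl group, and that this should make attack at C5 harder. The forecaster argued that the methyl groups on C2 would do little to help. From all this it expected a very demanding climb for a four-centre closure. On the lengths, the forecaster reasoned that N4 would already lie near C5 in the reactant, since only the linking nitrogen separates them. It thought that C2 and O9 would have to swing together across a wider span. The forecaster concluded that C5-N4 should be the shorter of the two forming bonds at the transition state and that C2-O9 should be the longer.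

Now the calculation, geometry first. The saddle point, whose reacting atoms form a ring of four, shows C5-N4 at 1.85 Å and C2-O9 at 1.70 Å at the transition state. The forecast that C5-N4 would be the shorter of the two forming bonds does not hold. For reference, the closed bicycle has C5-N4 at 1.45 Å at the product end of the path and C2-O9 at 1.47 Å.

How far each bond has come is a matter of bond orders; the bond orders are of Wiberg's kind, in the IAO basis and the charges are IAO charges, at B3LYP-D3(BJ)/def2-SVP. According to the calculation, C5-N4 stands at 39% of its change in bond order at the transition state, and C2-O9 stands at 65% of its change in bond order. On the pair as a whole, the two forming bonds have made 52% of their change in bond order on average. The calculation also finds that along the path the bonds change in one stage.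

For the energies a convention is needed: what follows is electronic energy at M06-2X/def2-TZVP on geometries from B3LYP-D3(BJ)/def2-SVP in the gas phase wherever nothing else is named, with each barrier counted from the minimum at the reactant end of the path. The calculation gives a barrier of 72.8 kcal/mol in electronic energy above the minimum at the reactant end of the path at M06-2X/def2-TZVP//B3LYP-D3(BJ)/def2-SVP in the gas phase. For the whole step it gives a reaction energy of 50.7 kcal/mol in electronic energy between the minima at the two ends of the path at M06-2X/def2-TZVP//B3LYP-D3(BJ)/def2-SVP in the gas phase.

The verdicts, item by item. On the height of the climb, the blind forecast of 55.0 kcal/mol for the barrier in electronic energy above the minimum at the reactant end of the path at M06-2X/def2-TZVP//B3LYP-D3(BJ)/def2-SVP in the gas phase came out 17.8 kcal/mol too low. On the bond at the ring fusion, the blind forecast of 1.75 Å for C5-N4 at the transition state came out 0.10 Å too short, which counts as a hit. On the bond to oxygen, the forecast of 1.95 Å for C2-O9 came out 0.25 Å too long. On the place of the saddle point along the path, the blind forecast that the transition state would be late does not hold: this is a central transition state.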